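How high is the barrier of the step `COC(OC)/[CH:3]=[S+:2]/[O-:9].FC(F)(F)[C:6]#[CH:1]>>COC(OC)[C@H:3]1[S:2][O:9][C:6](C(F)(F)F)=[CH:1]1`, and what does its transition state look like? The forecaster could see the structures, the bonds that change, the level and the medium, and it could see no number of the calculation. As drawn, from left to right, this step is a 1,3-dipolar cycloaddition of a sulfine (a thiocarbonyl oxide) to an alkyne. Partner A is `COC(/[CH:3]=[S+:2]/[O-:9])OC`, which bears S2, C3 and O9, and partner B is `[CH:1]#[C:6]C(F)(F)F`, which bears C1 and C6. C3 carries the carbon with the two methoxy groups and is joined to S2 by a double bond, and S2 carries O9. C1 is the terminal carbon of the triple bond, and its neighbour C6 carries the trifluoromethyl group. Two bonds form, C3-C1 and O9-C6. C3-S2 drops to a single bond, and the triple bond C1-C6 becomes a double bond. The product holds a five-membered ring of C3, S2, O9, C6 and C1.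

The forecaster reasoned that sulfines were only moderately reactive dipoles. It reasoned that alkynes were poorer partners than alkenes because the linear geometry would have to bend. It expected the match between the nucleophilic carbon of the dipole and the activated alkyne to ease the barrier somewhat. The forecaster guessed one figure for the barrier from these competing arguments. For the lengths, the forecaster reasoned that C3 should be the nucleophilic end of the dipole. It reasoned that the trifluoromethyl group should make C1 the electrophilic site of the alkyne. The forecaster expected C3-C1 to run ahead of O9-C6, with oxygen as the harder and less polarizable end. It guessed a distance for each bond at the transition state, with O9-C6 the longer of the two. The forecaster reasoned that forming two sigma bonds and a ring should release energy. It concluded that the transition state would be central.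

Now the calculation. Along the path the bonds change in one stage. Take the carbon-carbon bond: the saddle point shows a C3-C1 distance of 2.18 Å at the transition state. The forecast of 2.15 Å for C3-C1 is 0.03 Å shorter than the calculated value and counts as a hit. For comparison, the calculation has a C3-C1 distance of 1.51 Å at the product end of the path. For the carbon-oxygen bond, the saddle point shows an O9-C6 distance of 2.20 Å at the transition state. The forecast of 2.35 Å for O9-C6 is 0.15 Å longer than the calculated value and counts as a hit. The matching reference point is an O9-C6 distance of 1.35 Å at the product end of the path.

Bond orders are Wiberg bond orders in the IAO basis and charges are IAO charges, at B3LYP-D3(BJ)/def2-SVP. The forming bonds stand at a bond order of 0.35 for C3-C1 at the transition state and a bond order of 0.26 for O9-C6. The bonds of the old framework stand at a bond order of 1.35 for C3-S2, a bond order of 2.51 for C1-C6 and a bond order of 1.19 for S2-O9. C3-C1 has covered 33% of the way to its product bond order, and O9-C6 has covered 24% of the way to its product bond order. On average the two forming bonds stand at 29% of their change in bond order. The blind forecast that the transition state would be central does not hold: the saddle point is early.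

At the saddle point the calculation assigns a net charge of 0.02 e on partner A at the transition state and a net charge of -0.02 e on partner B at the transition state. The frontier orbitals of the partners are the next point. Partner A has the HOMO of partner A at -7.0 eV at B3LYP-D3(BJ)/def2-SVP and the LUMO of partner A at -2.3 eV at B3LYP-D3(BJ)/def2-SVP. Partner B has the HOMO of partner B at -8.9 eV at B3LYP-D3(BJ)/def2-SVP and the LUMO of partner B at -0.3 eV at B3LYP-D3(BJ)/def2-SVP. The gap from the HOMO of partner A to the LUMO of partner B at B3LYP-D3(BJ)/def2-SVP, 6.6 eV, and the gap from the HOMO of partner B to the LUMO of partner A at B3LYP-D3(BJ)/def2-SVP, 6.6 eV, are about the same.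

For the energies, barriers are counted from the separated molecules; unless something else is named they are given in electronic energy, in the gas phase, at ωB97M-V/def2-TZVP//B3LYP-D3(BJ)/def2-SVP. Over the whole step the calculation has a -60.4 kcal/mol reaction energy in electronic energy between the separate, relaxed molecules of the two sides at ωB97M-V/def2-TZVP//B3LYP-D3(BJ)/def2-SVP in the gas phase. The energy at the saddle point can be split between the partners: the 11.1 kcal/mol of electronic energy to distort partner A, the 7.9 kcal/mol of electronic energy to distort partner B and the electronic interaction energy of -13.3 kcal/mol between them add up to the barrier of 5.7 kcal/mol in electronic energy above the separated molecules at B3LYP-D3(BJ)/def2-SVP in the gas phase. A continuum medium is the next question. Going from the gas phase to the SMD (solvation model based on density) continuum model of toluene at B3LYP-D3(BJ)/def2-SVP, in electronic energy, moves the barrier, counted from the separated molecules, by 0.8 kcal/mol, which counts as about the same. Next to it, going from the gas phase to the SMD (solvation model based on density) continuum model of acetonitrile at B3LYP-D3(BJ)/def2-SVP, in electronic energy, raises the barrier, counted from the separated molecules, by 1.4 kcal/mol. The height itself is the remaining question. The barrier in electronic energy above the separated molecules in the gas phase, always with the saddle point and the minima on both sides as optimised at B3LYP-D3(BJ)/def2-SVP, comes to 5.7 kcal/mol at B3LYP-D3(BJ)/def2-SVP, 5.8 kcal/mol at B3LYP-D3(BJ)/6-31G(d), 7.6 kcal/mol at M06-2X/6-31G(d), 10.4 kcal/mol at ωB97X-D/def2-SVP and 16.7 kcal/mol at ωB97M-V/def2-TZVP. The blind forecast of 22.0 kcal/mol for the barrier in electronic energy above the separated molecules at ωB97M-V/def2-TZVP//B3LYP-D3(BJ)/def2-SVP in the gas phase lies 5.3 kcal/mol over the calculated value.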